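The carbene on gold and the butylsulfanyl oxadiazole on the arene stay the same on both sides of this step. How large is the barrier? Start from the drawing. Here is the step: `[Au+:3]<-1(<-[C:5](C)#[C:2]1c1cc(ccc1[NH2:4])-c1oc(SCCCC)nn1)<-[C:1]1N(C=CN1c1c(C(C)C)cccc1C(C)C)c1c(cccc1C(C)C)C(C)C>>[Au:3](<-[C:1]1N(C=CN1c1c(C(C)C)cccc1C(C)C)c1c(cccc1C(C)C)C(C)C)[C:2]1=[C:5](C)[NH2+:4]c2ccc(-c3nnc(o3)SCCCC)cc21`. At the start Au3 bears a bis(diisopropylphenyl) imidazolylidene carbene. Beside the carbene sits the alkyne C2-C5, held side-on, with a methyl group on C5 and an aryl ring on C2; that ring carries the amino group N4 on the carbon next to the alkyne. What happens here is the attack of an ortho heteroatom on an aryl alkyne bound to gold. As drawn, C5-N4 forms while Au3-C5 breaks. In the end structure N4 sits in a new ring with C2, C5 and the arene carbons that carry them, and gold stays on C2. The neural network potential OrbMol v2 supplied both geometries and energies. The whole bears a single positive charge, with no counterion.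

The forecaster had the structures, the type of step, the method and a remark on the start, but no number. The forecaster began with the carbene, a strong donor whose diisopropylphenyl walls shielded the gold yet sat far from the reacting edge, so it judged their steric cost slight. That donor strength, it reasoned, made the bound alkyne somewhat less electrophilic but stabilised the vinyl gold to come. The forecaster judged that the metal had to slip toward C2 and leave C5 as the electrophilic carbon, where the methyl group helped carry positive charge, while the aryl ring favoured charge at C2 and worked slightly against the closure. It reasoned that N4 was a modest nucleophile, its lone pair weakened by the electron-poor oxadiazole on the arene, and that the endo closure demanded substantial bending of the alkyne. With nothing in the gas phase to remove a proton, the forecaster expected the product to keep a charged ammonium nitrogen that had lost its conjugation, and it judged that this made the step close to thermoneutral and pushed the saddle point late. From all this the forecaster settled on a moderate barrier, with the metal slipped to a nearly one-point hold on C2.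

Now the calculated geometry. C5-N4 moves from 2.27 Å at the top to 1.53 Å at the finish. The guess for C5-N4 at the transition state, 1.97 Å, lay 0.30 Å too short. Au3-C5 is 2.26 Å at the outset, 2.77 Å at the top and 3.09 Å at the finish. The guess of 2.75 Å for Au3-C5 at the saddle ended up 0.02 Å too short. Follow the gold next. Au3-C2 passes from 2.28 Å at the outset to 2.08 Å at the top and to 2.04 Å at the finish, and at the outset C2-C5 is 1.23 Å, at the top 1.26 Å, at the finish 1.33 Å. The angles complete the picture. The angle Au3-C2-C5 reads 110° at the top, against 73° at the outset and 132° at the finish. The angle C1-Au3-C2 is 169° both at the top and at the finish.

Now the energies, the answer to your question. OrbMol v2 imitates ωB97M-V/def2-TZVPD; a small network taught at that level on similar steps corrected the electronic energies. Zero-point energy is left out of the electronic energies. The zero is the first minimum, with gas-phase electronic energy. The computation yields a barrier that comes to 19.4 kcal/mol. The barrier is that of one starting conformer. On the barrier the forecaster gave 15.0 kcal/mol, which is 4.4 kcal/mol too low. End minus start is 0.5 kcal/mol, too little to call one the lower.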